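Student: In `COC(=O)[N-:1][N+:2](C)=[CH2:6].CC(=O)[C:3](C)=[CH2:7]>>COC(=O)[N:1]1[N:2](C)[CH2:6][CH2:7][C@:3]1(C)C(C)=O`, which bonds have to be made and broken, and what does each molecule bring to them?

Tutor: Two bonds have to be made, C6-C7 and N1-C3, and neither molecule loses an atom. As drawn, from left to right, this step is a 1,3-dipolar cycloaddition of an azomethine imine to an alkene. The dipole is the left-hand molecule, a chain of C6, N2 and N1. N2 carries the formal positive charge, a methyl group and a double bond to C6, a methylene carbon with two hydrogens. N1 carries the formal negative charge and a methoxycarbonyl group. The alkene is the right-hand molecule, with a double bond from C3 to C7, which is also a methylene carbon. C3 bears a methyl group and an acetyl group. On the product side, C6-N2 drops to a single bond, and C7-C3 drops to a single bond. Neither nitrogen carries a formal charge any longer. The product holds a saturated five-membered ring. Its atoms are N1, N2, C6, C7 and C3, in that sequence, and C3 is a stereocentre with the configuration drawn in the product. The energies are electronic, in the gas phase; each reaction energy is taken between the separate, relaxed molecules of the two sides; the geometries come from B3LYP-D3(BJ)/def2-SVP and stay the same at both levels. The reaction energy of this step is -48.1 kcal/mol at M06-2X/def2-TZVP, -51.6 kcal/mol at ωB97M-V/def2-TZVP: a shift of -3.5 kcal/mol. Within the class, over 238 counted steps, the same change of level shifts the reaction energy by -2.9 kcal/mol in the median, by -3.4 kcal/mol to -2.3 kcal/mol in eight of ten; this step is among those counted and lies under that span. Given a further step of the class, the reaction energy at ωB97M-V/def2-TZVP is estimated as the one at M06-2X/def2-TZVP less 2.9 kcal/mol; the margin is 0.6 kcal/mol (how far the span above reaches from its median); what the margin covers is the shift's spread among the counted steps, not the error of either level. Applied to this step, the rule turns -48.1 kcal/mol into -51.0 kcal/mol (less 2.9 kcal/mol), where ωB97M-V/def2-TZVP gives -51.6 kcal/mol, 0.6 kcal/mol away, inside the margin; a step beyond the span's end nearer the median can still lie inside the margin, which is the span's longer side.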